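`C[CH:5]=[N+:1]=[N-:7].c1ccc([C:3]#[CH:8])nc1`

Start with the ring of five atoms in which the bonds change: C5, N1, N7, C3 and C8. Here is the reaction as drawn: `C[CH:5]=[N+:1]=[N-:7].c1ccc([C:3]#[CH:8])nc1>>C[C@H:5]1[N:1]=[N:7][C:3](c2ccccn2)=[CH:8]1`. The step drawn here, read from left to right, is a 1,3-dipolar cycloaddition of a diazo compound to an alkyne.

Now read the two sides with me. On the left, C5 carries a methyl group and a hydrogen and is double-bonded to N1, and N1 is double-bonded to N7. N1 bears the formal plus charge and N7 the formal minus charge. In the other partner, C3 and C8 share a triple bond; C3 carries the pyridine ring and C8 a hydrogen. On the right, go round the ring: C5 is joined to N1, N1 to N7, N7 to C3, C3 to C8, and C8 back to C5. The methyl group stays on C5 and the pyridine ring stays on C3.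

Compare the two sides and you can name the changes. Two bonds form: C5-C8 and N7-C3. C5-N1 drops to a single bond, and C8-C3 drops to a double bond. Between N1 and N7 you see a double bond on both sides of the arrow.

Three things stay open, and you will ask each at its place on the path. Now bring in the calculation. For what comes next, energies are given in electronic energy at B3LYP-D3(BJ)/def2-SVP in the gas phase and a barrier is counted from the complex of the two partners, unless something else is named. Bond orders are Wiberg bond orders in the IAO basis.

Where does the transition state lie? The transition state comes at 26% of the stretch of the path in which the bonds change. Look at C5-C8 and N7-C3 there: 26% of the way along the stretch of the path in which the bonds change, the electronic energy at B3LYP-D3(BJ)/def2-SVP in the gas phase lies 13.6 kcal/mol above the complex of the two partners; C5-C8 measures 2.17 Å (bond order 0.33), N7-C3 measures 2.54 Å (0.17). Judged by how far the bond changes have come at the transition state, 24% on average (under 40% early, over 60% late), the transition state is early; the per cent of the stretch says where it lies on the way, which is another measure.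

How high is the transition state? The calculation finds a barrier of 13.6 kcal/mol above the complex of the two partners, in electronic energy at B3LYP-D3(BJ)/def2-SVP in the gas phase. Beside it stands a barrier of 15.9 kcal/mol above the complex of the two partners, in electronic energy at ωB97M-V/def2-TZVP//B3LYP-D3(BJ)/def2-SVP in the gas phase.

Do the two new bonds change together or one after the other? Along the path N7-C3 lags behind C5-C8. Put a place on each of them: C5-C8 is half changed at 36% of the stretch of the path in which the bonds change, and N7-C3 is half changed at 63% of that stretch. The path has a single stage.

Now turn to C5-C8 and N7-C3 once more: 100% of the way along the stretch of the path in which the bonds change, the electronic energy at B3LYP-D3(BJ)/def2-SVP in the gas phase lies 41.1 kcal/mol below the complex of the two partners; C5-C8 measures 1.51 Å (bond order 1.01), N7-C3 measures 1.55 Å (0.98). The path goes on beyond the point at 100% of that stretch: the energy there is still 9.4 kcal/mol above the minimum at the product end of the path. For the whole step you have a reaction energy of -50.5 kcal/mol between the minima at the two ends of the path, in electronic energy at B3LYP-D3(BJ)/def2-SVP in the gas phase.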